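Which bonds change in this step, and what does the calculation make of its two sides?

Let us read the groups off the drawing: `C[Si](C)(C)C[N+:5](=[CH2:9])[CH-:8]/[CH:10]=[CH:4]\[CH3:3]>>C[Si](C)(C)C[N:5]([CH3:9])/[CH:8]=[CH:10]\[CH:4]=[CH2:3]`. As drawn, from left to right, this step is a [1,6] shift of hydrogen from a methyl group, cis to the dipole on the far carbon of the vinyl group, to the methylene end of a vinyl azomethine ylide, giving an N-methyl-1-aminodiene.

On the left stands the ylide. N5 carries a formal positive charge, C8 carries a formal negative charge, and a trimethylsilylmethyl group sits on N5. C9 is the methylene end, doubly bonded to N5 and carrying two hydrogens of its own. C3 is a methyl carbon on C4, and H3 is one of its three hydrogens. The atoms C3, C4, C10, C8, N5 and C9 make an open chain of six, with the carbon that gives up H3 at one end and the carbon that takes it at the other.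

On the right stands a neutral molecule, with both formal charges gone. H3-C3 breaks, and C3 is now the terminal methylene carbon of the diene. H3-C9 forms, and C9 is now a methyl carbon on N5. N5-C9 drops to a single bond. C3-C4 rises to a double bond, C4-C10 drops to a single bond, and C10-C8 rises to a double bond. The diene of the product runs from C3 to C8, with N5 on its C8 end.

A single level serves throughout, B3LYP-D3(BJ)/def2-SVP in the gas phase, for geometries and harmonic frequencies too; throughout this class one molecule becomes another; both reaction energies are differences between the reactant and the product, each at its lowest located minimum, product side less reactant side. This step has an electronic reaction energy of -19.7 kcal/mol; with zero-point energy it stands at -18.5 kcal/mol: a correction of +1.2 kcal/mol. The correction is a change in zero-point energy, the energy that every vibration keeps even at absolute zero: no molecule is gained or lost here, so the correction reflects stiffer or softer vibrations, not more or fewer of them. Leaving the class aside and counting all 17,607 computed steps in which one molecule becomes another, none larger than 26 non-hydrogen atoms, the corrections have their median at 0.0 kcal/mol; -0.9 kcal/mol to +1.9 kcal/mol holds four in five; a step of an unknown class can go by the rule by the count of molecules: its electronic reaction energy alone, with a margin of 1.9 kcal/mol. Within the class, over 127 counted steps, the correction has its median at +1.0 kcal/mol; +0.6 kcal/mol to +1.6 kcal/mol holds four of five; this step's own correction lies inside that range. On a further step of the class the estimate of the reaction energy with zero-point energy is its electronic reaction energy plus 1.0 kcal/mol, with a margin of 0.6 kcal/mol, and at least four in five of the counted corrections lie that near the median; a margin here is on the correction alone, not on the reaction energy's own accuracy; a class whose margin is over half of its median (0.6 kcal/mol on 1.0 kcal/mol) settles the correction's sign in four cases of five and leaves its size between +0.6 kcal/mol and +1.6 kcal/mol: the sign carries over, the amount does not. Worked on this step, the rule by the count of molecules keeps -19.7 kcal/mol; the calculation has -18.5 kcal/mol; the two lie 1.2 kcal/mol apart, inside the count's margin of 1.9 kcal/mol. The class's rule yields -19.7 kcal/mol plus 1.0 kcal/mol, that is -18.7 kcal/mol, and leaves 0.2 kcal/mol to the computed -18.5 kcal/mol: inside the class's margin of 0.6 kcal/mol; on this step the class's rule is the closer of the two.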